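`C[C:2](=[O:8])/[CH:5]=[C:9](/c1ccccc1)[CH3:3]>>C/[C:2]([OH:8])=[CH:5]/[C:9](c1ccccc1)=[CH2:3]`

`CO/[C:9]([CH3:3])=[CH:5]/[C:2](C)=[O:8]>>CO[C:9](=[CH2:3])/[CH:5]=[C:2](/C)[OH:8]`

Taken from left to right as drawn, each of the two reactions is a [1,5] sigmatropic shift of hydrogen from a methyl group, cis to the carbonyl group, to the oxygen of an enone or enal, giving a dienol.

The single change between the two: C9 carries a phenyl group in the phenyl member and a methoxy group in the methoxy member. Left-hand side of each: a ketone with C2 doubly bonded to O8, C2 joined to C5, C5 doubly bonded to C9, and C9 bearing the methyl carbon C3, which holds H3. Right-hand side of each: a dienol, with the former H3 on O8 as a hydroxyl group and C3 as a methylene end on C9. In both members, H3-O8 forms and H3-C3 breaks. C3-C9 rises to a double bond and C5-C2 rises to a double bond; C9-C5 drops to a single bond and C2-O8 drops to a single bond. The changed group sits on C9 on both sides, directly on an atom whose bonds change: its neighbours there are C3 and C5. Counted from C9 along the chain, O8 is three bonds off on each side, and H3 is two bonds off on the left-hand side and four on the right-hand side.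

The four numbers rest on the structures optimised at B3LYP-D3(BJ)/def2-SVP; lower means more negative or less positive, and a lower member is named only where the two differ by more than 1.0 kcal/mol; the four reaction energies are electronic energies, computed for the gas phase; one definition serves both members: right-hand side less left-hand side, taken between the reactant and the product, each at its lowest located minimum.

The phenyl member has a reaction energy of 9.8 kcal/mol at B3LYP-D3(BJ)/def2-SVP, the methoxy member one of 9.4 kcal/mol; neither is named as the lower, since 0.4 kcal/mol is too close to call.

For the reaction energy at ωB97M-V/def2-TZVP the calculation returns 9.0 kcal/mol for the phenyl member and 10.3 kcal/mol for the methoxy member, so that the phenyl member lies 1.3 kcal/mol lower.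

Run the methoxy member's reaction forwards and the phenyl member's backwards, on paper: the energy of that exchange is the methoxy member's reaction energy less the phenyl member's.

The step from B3LYP-D3(BJ)/def2-SVP to ωB97M-V/def2-TZVP changes the reaction energy of the phenyl member by -0.8 kcal/mol and that of the methoxy member by +0.9 kcal/mol; the difference was -0.4 kcal/mol and becomes +1.3 kcal/mol: a change of 1.7 kcal/mol.

The count for this class covers 148 pairs built from 120 reactions: by size, reaction energies shift by 0.8 kcal/mol in the median and differences change by 0.6 kcal/mol; eight in ten differences change by no more than 1.2 kcal/mol; 89 pairs can be ranked at B3LYP-D3(BJ)/def2-SVP, and at ωB97M-V/def2-TZVP the ranking is unchanged in 65, reversed in 1 and lost, as too close, in 23; this pair was itself counted for the class.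

Given a further pair from this class, take the difference at ωB97M-V/def2-TZVP to be its value at B3LYP-D3(BJ)/def2-SVP: within 1.2 kcal/mol of that value eight times out of ten; of the 89 ranked pairs the ranking survives in 65; single reaction energies are shifted more, but less than twice as much: 0.8 kcal/mol against 0.6 kcal/mol in the median; what is measured is the change of level, not the error of either level.

In this pair the difference changes by 1.7 kcal/mol, outside the rule's 1.2 kcal/mol; at B3LYP-D3(BJ)/def2-SVP no lower member can be named, while at ωB97M-V/def2-TZVP the phenyl member lies lower.

How often such an estimate holds was counted on some computed cases of the class; for further cases it may hold less often.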